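Here is the step on the board, `C/[CH:6]=[CH:4]/[CH:1]=[CH:9]/Cl.Clc1cccc(C[CH:3]=[O:2])c1>>C[C@H:6]1[CH:4]=[CH:1][C@@H:9](Cl)[O:2][C@H:3]1Cc1cccc(Cl)c1`, and we begin with what sits on the reacting atoms. In the chain of four carbons, C6 carries a methyl group and C9 carries a chlorine. C3 is the aldehyde carbon, doubly bonded to O2, and a methylene on C3 links it to a benzene ring with a chlorine in the meta position.

As drawn, from left to right, this step is a hetero-Diels-Alder reaction of a diene with a heterodienophile.

We mark the changes on the drawing. C6-C3 forms and C9-O2 forms, which closes a ring of six atoms in the product. C3-O2 drops to a single bond. C6-C4 drops to a single bond, C1-C9 drops to a single bond, and C4-C1 rises to a double bond.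

How hard should this be? The forecaster reasoned that an aldehyde with no Lewis acid at hand would be a weak partner. It reasoned that the chlorine on C9 would withdraw electrons and donate only mildly. The forecaster concluded that neutral partners without polar activation would face a hard climb.

And where should it end? The forecaster reasoned that two pi bonds would be traded for two sigma bonds. It thought that making an ether from a carbonyl would release less energy than an all-carbon case. The forecaster expected the carbon bearing chlorine beside the ring oxygen to be stabilising, and the lost diene conjugation to cost a little. It expected a downhill step overall.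

Now for numbers, with one convention on the board: unless the sentence names something else, read every energy as electronic energy at ωB97M-V/def2-TZVP on geometries from B3LYP-D3(BJ)/def2-SVP in the gas phase and every barrier as measured from the separated molecules. The calculation finds a barrier of 22.3 kcal/mol at ωB97M-V/def2-TZVP//B3LYP-D3(BJ)/def2-SVP in the gas phase, in electronic energy, above the separated molecules. The blind forecast of 25.0 kcal/mol for the barrier in electronic energy above the separated molecules at ωB97M-V/def2-TZVP//B3LYP-D3(BJ)/def2-SVP in the gas phase turned out 2.7 kcal/mol too high.

Let us walk through the kinds of energy at this one saddle point. With zero-point energy in the count we write a barrier of 24.6 kcal/mol at ωB97M-V/def2-TZVP//B3LYP-D3(BJ)/def2-SVP in the gas phase, in electronic energy with zero-point energy, above the separated molecules. Enthalpy gives a barrier of 23.4 kcal/mol at ωB97M-V/def2-TZVP//B3LYP-D3(BJ)/def2-SVP in the gas phase, in enthalpy, above the separated molecules. Free energy brings us to a barrier of 39.7 kcal/mol at ωB97M-V/def2-TZVP//B3LYP-D3(BJ)/def2-SVP in the gas phase, in free energy (harmonic, 1 atm), above the separated molecules.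

Next come the soft vibrations. Grimme's treatment places each vibration's entropy between that of a harmonic oscillator and that of a free rotor, nearer the rotor the softer the vibration, while zero-point energy and enthalpy stay harmonic. That treatment yields a barrier of 40.1 kcal/mol at ωB97M-V/def2-TZVP//B3LYP-D3(BJ)/def2-SVP in the gas phase, in free energy (low modes after Grimme, 1 atm), above the separated molecules.

Then we change the standard state. The board now reads a barrier of 37.9 kcal/mol at ωB97M-V/def2-TZVP//B3LYP-D3(BJ)/def2-SVP in the gas phase, in free energy (harmonic, 1 M), above the separated molecules. Its counterpart with the soft vibrations treated after Grimme is a barrier of 38.2 kcal/mol at ωB97M-V/def2-TZVP//B3LYP-D3(BJ)/def2-SVP in the gas phase, in free energy (low modes after Grimme, 1 M), above the separated molecules.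

From where do we count? A second starting point gives a barrier of 27.5 kcal/mol at ωB97M-V/def2-TZVP//B3LYP-D3(BJ)/def2-SVP in the gas phase, in electronic energy, above the complex of the two partners. The same complex also serves for a barrier of 34.0 kcal/mol at ωB97M-V/def2-TZVP//B3LYP-D3(BJ)/def2-SVP in the gas phase, in free energy (harmonic, 1 M), above the complex of the two partners.

Where does the step lead? The path has a -16.9 kcal/mol reaction energy at ωB97M-V/def2-TZVP//B3LYP-D3(BJ)/def2-SVP in the gas phase, in electronic energy, between the minima at the two ends of the path. The smaller basis has a -14.8 kcal/mol reaction energy at B3LYP-D3(BJ)/def2-SVP in the gas phase, in electronic energy, between the minima at the two ends of the path. The step shows a -27.1 kcal/mol reaction energy at ωB97M-V/def2-TZVP//B3LYP-D3(BJ)/def2-SVP in the gas phase, in electronic energy, between the separate, relaxed molecules of the two sides. The blind forecast of -15.0 kcal/mol for the reaction energy in electronic energy between the separate, relaxed molecules of the two sides at ωB97M-V/def2-TZVP//B3LYP-D3(BJ)/def2-SVP in the gas phase turned out 12.1 kcal/mol too high.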